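I begin where the forecaster began. It had the structures, the bonds that change, the level and the medium. It had no number of the calculation. So I read the drawing, and I fix each atom in my head before anything else.

Here is the step: `C/[N+:8]([CH2-:1])=[CH:3]/[C:5](C)=O.O=[N+]([O-])[CH:6]=[CH2:4]>>C[N:8]1[CH2:1][CH2:4][C@@H:6]([N+](=O)[O-])[C@H:3]1[C:5](C)=O`. As drawn, from left to right, this step is a 1,3-dipolar cycloaddition of an azomethine ylide to an alkene. Partner A is `[CH2-:1]/[N+:8](C)=[CH:3]\[C:5](C)=O`, which bears C1, C3, C5 and N8, and partner B is `[CH2:4]=[CH:6][N+](=O)[O-]`, which bears C4 and C6.

I walk through partner A. C1 is a methylene end on N8. N8 also carries a methyl group. C3 is doubly bonded to N8 and carries the acetyl group through C5. Now partner B. C6 carries the nitro group, and C4 is the terminal methylene end. Two bonds form, C1-C4 and C3-C6. The double bond C6-C4 drops to a single bond, and so does the double bond C3-N8. The product as drawn holds a five-membered ring with one nitrogen in it. That settles the atoms.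

Now the reasoning from the structures alone. The forecaster reasoned that C1 would bear the bulk of the negative charge. It reasoned that the acetyl group would pull density away from C3 and leave that end less nucleophilic. The forecaster expected C6 to take up negative charge in any transfer and C4 to be the electrophilic site. The forecaster concluded that C1 should attack C4 and that C3 and C6 should trail. The forecaster judged the nitro group a very strong acceptor and the ylide a strong donor. It reasoned that the gap between the partners would be small and that the barrier should be low. The forecaster reasoned that so much available charge transfer would bring on an early transition state, with C1-C4 still open and C3-C6 only faintly engaged.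

Now I turn to the calculation. One question at a time. How long are the forming bonds at the saddle point? I take the bond between the two methylene ends. The optimised structure has a C1-C4 distance of 2.28 Å at the transition state. The forecast of 2.15 Å for C1-C4 is 0.13 Å shorter than the calculated value and counts as a hit. Next I take the bond between the two substituted carbons. The saddle point has a C3-C6 distance of 2.72 Å. The forecast of 2.95 Å for C3-C6 is 0.23 Å longer than the calculated value. In the closed ring I find a C1-C4 distance of 1.56 Å at the product end of the path and a C3-C6 distance of 1.57 Å.

How far have the bonds come? For that I need bond orders. Bond orders are Wiberg bond orders in the IAO basis and charges are IAO charges, at B3LYP-D3(BJ)/def2-SVP. Back at the saddle point I find a bond order of 0.32 for C1-C4 at the transition state and a bond order of 0.14 for C3-C6. In the same structure I note a bond order of 1.59 for C6-C4 and a bond order of 1.36 for C1-N8. C1-C4 has made 32% of its change in bond order. C3-C6 has made 15% of its change in bond order. On average the two forming bonds stand at 23% of their change in bond order. The calculation also assigns a synchronicity of 0.64 at the transition state. The blind forecast that the transition state would be early holds: this is an early transition state.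

Where has the charge gone? Partner A has given up 0.21 e of charge at the transition state. Partner B has taken up 0.21 e of charge at the transition state.

Energies come next, and I fix their setting now. The setting, unless another is named: electronic energy, M06-2X/def2-TZVP//B3LYP-D3(BJ)/def2-SVP, the gas phase, with a barrier measured from the complex of the two partners. The transition state computed for this step is the exo one; the endo one lies lower in energy. What do the frontier orbitals say? Partner A has the HOMO of partner A at -5.2 eV at B3LYP-D3(BJ)/def2-SVP and the LUMO of partner A at -1.3 eV at B3LYP-D3(BJ)/def2-SVP. Partner B has the HOMO of partner B at -8.2 eV at B3LYP-D3(BJ)/def2-SVP and the LUMO of partner B at -2.7 eV at B3LYP-D3(BJ)/def2-SVP. The gap from the HOMO of partner A to the LUMO of partner B at B3LYP-D3(BJ)/def2-SVP, 2.5 eV, is smaller than the gap from the HOMO of partner B to the LUMO of partner A at B3LYP-D3(BJ)/def2-SVP, 6.9 eV.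

What does it cost to bend each partner into shape? The electronic distortion energy of partner B at B3LYP-D3(BJ)/def2-SVP in the gas phase, 4.5 kcal/mol, is smaller than that of partner A, 7.1 kcal/mol. Next comes an electronic interaction energy of -19.0 kcal/mol between the two distorted partners at the transition state at B3LYP-D3(BJ)/def2-SVP in the gas phase.

Over the whole step I note a reaction energy of -41.2 kcal/mol at M06-2X/def2-TZVP//B3LYP-D3(BJ)/def2-SVP in the gas phase, in electronic energy, between the minima at the two ends of the path.

How high is the climb? With the saddle point and the minima on both sides kept as optimised at B3LYP-D3(BJ)/def2-SVP, the barrier in electronic energy above the complex of the two partners in the gas phase comes to 3.8 kcal/mol at B3LYP-D3(BJ)/def2-SVP, 5.2 kcal/mol at B3LYP-D3(BJ)/def2-TZVP, 7.1 kcal/mol at ωB97X-D/6-311+G(d,p), 7.4 kcal/mol at ωB97X-D/def2-TZVP and 6.8 kcal/mol at M06-2X/def2-TZVP. The blind forecast of 5.5 kcal/mol for the barrier in electronic energy above the complex of the two partners at M06-2X/def2-TZVP//B3LYP-D3(BJ)/def2-SVP in the gas phase lies 1.3 kcal/mol under the calculated value and counts as a hit.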